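A: Let us start with what the forecaster had before it. It saw the two drawn structures, `CNC(=O)/[CH:4]=[CH:1]/[CH2:8][O:9][C:3]#[N:6]` and `CNC(=O)[C@@H:4]([CH:1]=[CH2:8])[N:6]=[C:3]=[O:9]`, the list of bonds that change, the method and the medium. It saw no energy, no length and no bond order from the calculation.

B: And what can anyone read off those drawings?

A: An oxygen, O9, links the methylene carbon C8 to the cyano carbon C3, which carries N6. Next to C8 stands the alkene of C1 and C4, and C4 bears the methylamide group. In the product N6 is bonded to C4, and O9 has let go of C8. N6-C4 forms and O9-C8 breaks. The double bond moves along the carbon chain: C1-C4 drops to a single bond, and C8-C1 rises to a double bond. On the other arm N6-C3 drops to a double bond and C3-O9 rises to a double bond. The reacting atoms form a ring of six atoms at the saddle point, in the s-cis shape.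

B: How did the reasoning go from there to a barrier?

A: The forecaster reasoned that the product should be much more stable than the reactant, which it thought would keep the intrinsic barrier down. It expected a penalty for the s-cis arrangement of the two arms. The forecaster concluded that this penalty would have to be added on top, and its guessed barrier was built that way.

B: And the two lengths?

A: The forecaster thought the stiff, linear arm of O9, C3 and N6 would keep the forming bond long. It expected the breaking bond to be clearly stretched at the saddle point, and it expected the forming contact to be the longer of the two.

B: What position on the path did it settle on?

A: Central. The forecaster argued that bond breaking would be substantially advanced while bond making would trail, and it judged that the two should average to a middle position.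

B: Then to the calculation. Geometry before energy, please. Where does the breaking bond stand?

A: The bond starts from an O9-C8 distance of 1.47 Å at the reactant end of the path, and the optimised saddle point has an O9-C8 distance of 2.06 Å at the transition state. For this length, the forecast of 1.98 Å for O9-C8 came out 0.08 Å too short, which counts as a hit.

B: And the new contact between nitrogen and carbon?

A: The same structure shows an N6-C4 distance of 2.49 Å, against an N6-C4 distance of 1.45 Å at the product end of the path. The blind forecast of 2.25 Å for N6-C4 at the transition state came out 0.24 Å too short.

B: Lengths alone do not tell me how much bonding is there. Which measure do you use?

A: One convention to begin with: by bond order is meant the Wiberg bond order in the IAO basis, by charge the IAO charge, at B3LYP-D3(BJ)/def2-SVP. The saddle point then carries a bond order of 0.32 for O9-C8 at the transition state and a bond order of 0.16 for N6-C4.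

B: What of the bonds that only change their order?

A: In the carbon arm the computed values are a bond order of 1.41 for C8-C1 and a bond order of 1.54 for C1-C4. In the other arm they are a bond order of 1.53 for C3-O9 and a bond order of 2.37 for N6-C3.

B: Translate the two main bonds into progress.

A: O9-C8 stands at 62% of its change in bond order, while N6-C4 stands at 16% of its change in bond order. As a single figure, on average the two forming and breaking bonds stand at 39% of their change in bond order.

B: Which brings us to where the saddle point lies on the path.

A: On that question, the blind forecast that the transition state would be central does not hold: the saddle point is early.

B: Does the path pause anywhere between the two events?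

A: Followed from end to end, the path runs in one stage.

B: Now the energies. Under which convention are they quoted?

A: It is this: unless something else is named, an energy here is an electronic energy at ωB97M-V/def2-TZVP on geometries from B3LYP-D3(BJ)/def2-SVP in the gas phase, and a barrier is counted from the reactant at its lowest located minimum. Across the whole step the calculation finds a -26.7 kcal/mol reaction energy in electronic energy between the separate, relaxed molecules of the two sides at ωB97M-V/def2-TZVP//B3LYP-D3(BJ)/def2-SVP in the gas phase.

B: And how high is the climb to the saddle point?

A: It comes out as a barrier of 17.4 kcal/mol in electronic energy above the reactant at its lowest located minimum at ωB97M-V/def2-TZVP//B3LYP-D3(BJ)/def2-SVP in the gas phase. Set against that number, the blind forecast of 30.0 kcal/mol for the barrier in electronic energy above the reactant at its lowest located minimum at ωB97M-V/def2-TZVP//B3LYP-D3(BJ)/def2-SVP in the gas phase came out 12.6 kcal/mol too high.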